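A: Here is the step as drawn: `N1(c2ccc([N+](=O)[O-])cc2)C(=O)[C@H]2[N:9]([C@H]1c1ccc(Cl)cc1)CCC2.[CH3:3][Br:2]>>O=C1[C@@H]2CCC[N@+:9]2([CH3:3])[C@@H](c2ccc(Cl)cc2)N1c1ccc([N+](=O)[O-])cc1.[Br-:2]`. N9 is a ring nitrogen bonded to three carbons: a ring methylene, the ring-fusion carbon next to the carbonyl group, and the ring carbon that bears the chlorophenyl group. C3 carries three hydrogens and Br2.

B: Which bonds change?

A: N9-C3 forms and C3-Br2 breaks. In the product N9 bears four carbons and a formal positive charge, and the other product is bromide.

B: What happens here is a substitution of halide by a tertiary amine. What is the barrier, and is it one number or several?

A: For what follows, the scale is gas-phase electronic energy, from the isolated molecules, unless said otherwise. The source of energies and structures is a neural network potential, OrbMol v2.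

B: Then what is the plain number for this saddle point?

A: The calculation finds a 27.7 kcal/mol barrier above the isolated molecules, in electronic energy. The path was traced from a single starting conformer.

B: What becomes of it in free energy, and what does the treatment of low modes after Grimme do?

A: That treatment gives each vibration an entropy between that of a harmonic oscillator and that of a free rotor, closer to the rotor the softer the vibration, while zero-point energy and enthalpy stay harmonic. Free energy (low modes after Grimme, at 298 K and 1 atm) in place of electronic energy raises the barrier measured from the separated molecules by 12.9 kcal/mol. The step then carries a 40.6 kcal/mol barrier above the separated molecules, in free energy.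

B: From where is the barrier counted? The two partners can be taken apart, or as the pair that they form.

A: Beside the figures so far stands a 33.8 kcal/mol barrier above the complex of the two partners, in electronic energy. From the complex of the two partners the electronic barrier is 6.1 kcal/mol higher than from the isolated molecules.

B: And for that pair in free energy?

A: There the computation shows a 35.5 kcal/mol barrier above the partners' complex, in free energy. The potential was built to copy ωB97M-V in def2-TZVPD.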